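The bonds to make in `CC(C)[N:3]=[N+:4]=[N-:7].COC[C:2](C)=[CH2:6]>>COC[C@:2]1(C)[N:7]=[N:4][N:3](C(C)C)[CH2:6]1` are N3-C6 and N7-C2. C6-C2 drops to a single bond, and N3-N4 drops to a single bond. N3 carries the isopropyl group, C2 carries a methyl and a methoxymethyl group, and C6 is the methylene end.

As drawn, from left to right, this step is a 1,3-dipolar cycloaddition of an azide to an alkene.

Where does the search for the saddle point take place? The saddle point and the minima on both sides were optimised at B3LYP-D3(BJ)/def2-SVP in gas phase. At the saddle point the reacting atoms form a ring of five atoms. Two questions are open: how high is the barrier, and how far does the number differ from level to level?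

Start with the level of the optimisation. Unless the sentence names something else, read every energy as electronic energy at B3LYP-D3(BJ)/def2-SVP in the gas phase and every barrier as measured from the separated molecules. The calculation arrives at a 14.5 kcal/mol barrier at B3LYP-D3(BJ)/def2-SVP in the gas phase, in electronic energy, above the separated molecules. For the step as a whole it has a -29.1 kcal/mol reaction energy at B3LYP-D3(BJ)/def2-SVP in the gas phase, in electronic energy, between the separate, relaxed molecules of the two sides.

What comes of changing only the basis set, to B3LYP-D3(BJ)/6-31G(d)? This single point yields a 13.5 kcal/mol barrier at B3LYP-D3(BJ)/6-31G(d)//B3LYP-D3(BJ)/def2-SVP in the gas phase, in electronic energy, above the separated molecules. The energy of the whole step comes out as a -29.8 kcal/mol reaction energy at B3LYP-D3(BJ)/6-31G(d)//B3LYP-D3(BJ)/def2-SVP in the gas phase, in electronic energy, between the separate, relaxed molecules of the two sides. With B3LYP-D3(BJ)/def2-SVP as the reference, B3LYP-D3(BJ)/6-31G(d)//B3LYP-D3(BJ)/def2-SVP moves the barrier, counted from the separated molecules, by no more than 1.0 kcal/mol, in electronic energy in the gas phase: the two values count as about the same.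

What of B3LYP/def2-SVP, which has the first basis set and carries no dispersion term? Here the computed values are a 22.0 kcal/mol barrier at B3LYP/def2-SVP//B3LYP-D3(BJ)/def2-SVP in the gas phase, in electronic energy, above the separated molecules and a -22.5 kcal/mol reaction energy at B3LYP/def2-SVP//B3LYP-D3(BJ)/def2-SVP in the gas phase, in electronic energy, between the separate, relaxed molecules of the two sides. With B3LYP-D3(BJ)/def2-SVP as the reference, B3LYP/def2-SVP//B3LYP-D3(BJ)/def2-SVP gives a barrier, counted from the separated molecules, that is 7.5 kcal/mol higher, in electronic energy in the gas phase.

Now another functional, with two basis sets, beginning at ωB97X-D/def2-SVP. On the same optimised structures this single point has an 18.4 kcal/mol barrier at ωB97X-D/def2-SVP//B3LYP-D3(BJ)/def2-SVP in the gas phase, in electronic energy, above the separated molecules, along with a -36.2 kcal/mol reaction energy at ωB97X-D/def2-SVP//B3LYP-D3(BJ)/def2-SVP in the gas phase, in electronic energy, between the separate, relaxed molecules of the two sides. With B3LYP-D3(BJ)/def2-SVP as the reference, ωB97X-D/def2-SVP//B3LYP-D3(BJ)/def2-SVP gives a barrier, counted from the separated molecules, that is 3.9 kcal/mol higher, in electronic energy in the gas phase.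

And with the triple-zeta basis set, at ωB97X-D/def2-TZVP? The calculation now has a 22.8 kcal/mol barrier at ωB97X-D/def2-TZVP//B3LYP-D3(BJ)/def2-SVP in the gas phase, in electronic energy, above the separated molecules, and for the step a -28.9 kcal/mol reaction energy at ωB97X-D/def2-TZVP//B3LYP-D3(BJ)/def2-SVP in the gas phase, in electronic energy, between the separate, relaxed molecules of the two sides. With B3LYP-D3(BJ)/def2-SVP as the reference, ωB97X-D/def2-TZVP//B3LYP-D3(BJ)/def2-SVP gives a barrier, counted from the separated molecules, that is 8.3 kcal/mol higher, in electronic energy in the gas phase.

One level remains, M06-2X/def2-TZVP. Its single point comes to a 23.2 kcal/mol barrier at M06-2X/def2-TZVP//B3LYP-D3(BJ)/def2-SVP in the gas phase, in electronic energy, above the separated molecules, beside a -28.3 kcal/mol reaction energy at M06-2X/def2-TZVP//B3LYP-D3(BJ)/def2-SVP in the gas phase, in electronic energy, between the separate, relaxed molecules of the two sides. With B3LYP-D3(BJ)/def2-SVP as the reference, M06-2X/def2-TZVP//B3LYP-D3(BJ)/def2-SVP gives a barrier, counted from the separated molecules, that is 8.7 kcal/mol higher, in electronic energy in the gas phase.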